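Which groups sit on the reacting atoms? The drawing can answer that much. The chloro member runs as `O=c1o[cH:7][cH:5][cH:6][c:2]1Cl.Br[C:1]#[CH:3]>>O=C1O[C@H:7]2[CH:5]=[CH:6][C@:2]1(Cl)[C:1](Br)=[CH:3]2`. Its ring molecule `O=c1o[cH:7][cH:5][cH:6][c:2]1Cl` is a six-membered lactone. Chlorine stands on C2, next to the carbonyl carbon, while C7 carries a hydrogen and is bonded to the ring oxygen. The alkyne `[CH:3]#[C:1]Br` has bromine on C1 and a hydrogen on C3.

What is changed? The trifluoromethyl member starts from `O=c1o[cH:7][cH:5][cH:6][c:2]1C(F)(F)F`, with the trifluoromethyl group on C2 in place of chlorine. The change therefore sits on an atom that gains a bond. C2-C1 forms, and C7-C3 forms in the same step. As drawn, C6-C5 rises to a double bond, C2-C6 and C5-C7 drop to single bonds, and the triple bond C1-C3 ends up double.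

What could one say before any energy is known? The forecaster thought that the electronic effects of the two groups would roughly offset. It reasoned that the trifluoromethyl group would stand in the way of C1 as C2 took on its new bond. Chlorine would tolerate that approach with far greater ease. The forecaster expected the chloro member to have the lower barrier because of the smaller size of chlorine on C2, and it guessed a size for the gap.

The level is ωB97M-V/def2-TZVP//B3LYP-D3(BJ)/def2-SVP in the gas phase and the energies are given in electronic energy, unless something else is named; a barrier is counted from the separated molecules. The blind forecast that the chloro member would have the lower barrier holds: the barrier in electronic energy above the separated molecules at ωB97M-V/def2-TZVP//B3LYP-D3(BJ)/def2-SVP in the gas phase for the chloro member, 22.9 kcal/mol, is lower than that for the trifluoromethyl member, 25.9 kcal/mol. On the size of the gap, the blind forecast of 2.0 kcal/mol for the gap by which the chloro member would lie below the other, both barriers taken in electronic energy above the separated molecules at ωB97M-V/def2-TZVP//B3LYP-D3(BJ)/def2-SVP in the gas phase, came out 1.0 kcal/mol too small, which counts as a hit. The barrier in electronic energy above the separated molecules at ωB97M-V/def2-TZVP//B3LYP-D3(BJ)/def2-SVP in the gas phase of the trifluoromethyl member lies 3.0 kcal/mol above that of the chloro member.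

What do the two transition states look like? By bond order is meant the Wiberg bond order in the IAO basis, by charge the IAO charge, at B3LYP-D3(BJ)/def2-SVP. Take C2-C1, the bond on the changed carbon, and set it beside C7-C3. C2-C1 at the transition state of the chloro member, 2.49 Å, is longer than C7-C3, 2.10 Å. For the other member, C2-C1 at the transition state of the trifluoromethyl member, 2.52 Å, is longer than C7-C3, 2.08 Å. A length is only a proxy, though. How far has each bond come? At the transition state of the chloro member, C2-C1 is less advanced than C7-C3, and at the transition state of the trifluoromethyl member, C2-C1 is less advanced than C7-C3. And how far along the path does the saddle point stand? The transition state is early in both members.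

Which quantities at the saddle point keep the members together? The two members are about the same in the C2-C1 distance, the C7-C3 distance, the charge on C7, the charge on C1 and the charge on C3, all at the transition state. What, then, of the charge on C2, the atom that carries the change? The charge on C2 at the transition state of the trifluoromethyl member, -0.12 e, is more negative than that at the transition state of the chloro member, -0.08 e.

Where does the step end? The reaction energy in electronic energy between the separate, relaxed molecules of the two sides at ωB97M-V/def2-TZVP//B3LYP-D3(BJ)/def2-SVP in the gas phase for the chloro member, -41.9 kcal/mol, and that for the trifluoromethyl member, -42.0 kcal/mol, are about the same.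

One doubt remains: how much of the effect depends on the level of theory? The geometry's own level can be asked as well. The barrier in electronic energy above the separated molecules at B3LYP-D3(BJ)/def2-SVP in the gas phase for the trifluoromethyl member, 20.5 kcal/mol, is higher than that for the chloro member, 17.4 kcal/mol.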